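`CC(=O)C1=C(O)C(=O)N(c2cccc(C(F)(F)F)c2)[C@H:1]1[CH:2]1[CH2:5][CH2:4][CH2:3][CH2:7][CH2:6]1`

We have a lactam ring and a cyclohexane ring joined by the single bond C1-C2, and a benzene ring attached directly to the lactam nitrogen. On the lactam, C1 bonds to that nitrogen and to the alkene carbon carrying the acetyl group. The neighbouring alkene carbon carries a hydroxyl group and bonds to the carbonyl carbon beside the nitrogen. The benzene ring carries a trifluoromethyl group at its meta position.

`CC(=O)C1=C(O)C(=O)N(c2cccc(C(F)(F)F)c2)[C@H:1]1[CH:2]1[CH2:5][CH2:4][CH2:3][CH2:7][CH2:6]1`

The moving atoms are C2-C5-C4-C3-C7-C6, the full cyclohexane ring, with C5 and C6 flanking C2 and C3 across from it. No bond forms or breaks: this is a cyclohexane ring moving out of its chair. In the chair, C1 on C2 is equatorial. The ring starts as a chair and ends as a twist-boat. Energies and structures are those of a neural network potential, OrbMol v2.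

The forecaster began with the unsubstituted parent ring, reasoning that leaving the chair meant climbing to a crest where part of the ring flattened, several torsions came near eclipsing and angles widened. The twist-boat was placed roughly halfway up that climb, as it kept some torsional strain and had lost the perfect staggering. The forecaster then turned to the substituent, a ring carbon of a crowded lactam flanked by the aryl-bearing nitrogen and the acetyl-bearing alkene carbon. That group kept clear of the ring's axial hydrogens at the start, yet it still had gauche contacts with C5 and C6, and rotation about C1-C2 was tightly restricted. In the twist-boat, the forecaster reasoned, C1 could point outward from C2 without a severe flagpole clash, and the exocyclic bond could turn a little to relieve contacts. The path could also keep the flattening away from C2, near C3 and C4, while dispersion contact with the aryl ring partly offset any added strain. The forecast therefore stayed near the values of the parent ring for both the barrier and the end point.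

Now the calculation goes up on the board beside that forecast. Barriers start from the first minimum, in gas-phase electronic energy, save where noted. We read off an 11.3 kcal/mol barrier in electronic energy. The path was followed from one starting conformer. For the barrier in electronic energy the guess was 10.6 kcal/mol, 0.7 kcal/mol too low. Alongside it we write a free energy barrier of 10.7 kcal/mol at 298 K (low modes after Grimme). Next we turn to the far end of the step. Counted from the start, the final form is 6.4 kcal/mol higher in electronic energy. The guess for end minus start in electronic energy, 5.6 kcal/mol, turned out 0.8 kcal/mol too low. The free energy of the step at 298 K comes to 6.2 kcal/mol. We also note 4.9 kcal/mol in electronic energy for the reverse step. Then we follow the ring atoms themselves. The total pucker of the ring goes from 0.58 Å in the chair to 0.60 Å at the saddle and to 0.80 Å in the twist-boat. The potential was fitted to ωB97M-V/def2-TZVPD. That completes the step we have on the board. The step stops before the opposite chair, which was left out.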